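The groups on and next to the reacting atoms can be read straight from the reaction as drawn, `COC(=O)[C:1]1=[C:3](C(C)C)[N:7](C)[C:2](=[O:6])[C:8]1=[O:9]>>COC(=O)[C:1](/[C:3](C(C)C)=[N:7]/C)=[C:8]=[O:9].[C-:2]#[O+:6]`. As drawn, from left to right, this step is a loss of carbon monoxide from a pyrrole-2,3-dione to an imidoylketene. The reactant is a five-membered ring made up of C1, C3, N7, C2 and C8. C1 carries the ester group, and its ring double bond runs to C3, which carries an isopropyl group. N7 carries a methyl group and is the one ring atom that is not carbon. C2 and C8 are adjacent carbonyl carbons: C2, bonded to N7, bears O6, and C8, bonded to C1, bears O9. Neither of these two carbons carries a substituent other than its oxygen. Two bonds of the ring break in this step, N7-C2 and C2-C8, and both of them belong to C2. That atom departs with O6 as `[C-:2]#[O+:6]`, and C2-O6 rises to a triple bond. The ring is thereby opened, and a chain is left that runs from N7 through C3 and C1 to C8. Along this chain, N7-C3 rises to a double bond, C1-C3 drops to a single bond, and C8-C1 rises to a double bond. The open-chain product `C/[N:7]=[C:3](/[C:1](=[C:8]=[O:9])C(=O)OC)C(C)C` has a new imine unit, in which C3 bears the isopropyl group and is double-bonded to N7 with its methyl group, and a new ketene unit, in which C1 bears the ester group and the imine carbon while C8 bears O9.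
On geometries from B3LYP-D3(BJ)/def2-SVP throughout: electronic energies in the gas phase, with barriers from the reactant at its lowest located minimum. Between B3LYP/def2-SVP and B3LYP-D3(BJ)/def2-SVP this step's barrier moves by -0.5 kcal/mol: from 50.2 kcal/mol to 49.7 kcal/mol. Over 125 steps of the class, computed alike, that change has a median of -0.6 kcal/mol; its middle eight tenths run from -1.1 kcal/mol to -0.2 kcal/mol: this step lies inside that span. The barrier at B3LYP/def2-SVP with the class's median added came within 0.5 kcal/mol of the barrier at B3LYP-D3(BJ)/def2-SVP in eight of ten or more of these steps: allow for as much on a next step of the class. For this step too the sum came within the allowance: 49.6 kcal/mol, 0.1 kcal/mol from its barrier at B3LYP-D3(BJ)/def2-SVP; taken as it is, the barrier at B3LYP/def2-SVP misses that at B3LYP-D3(BJ)/def2-SVP by 0.5 kcal/mol; this step is itself among the 125 steps counted.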